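`CC(=O)[N-:8][N+:5](C)=[CH2:7].COC(=O)OC[C:3]#[CH:1]>>COC(=O)OC[C:3]1=[CH:1][N:8](C(C)=O)[N:5](C)[CH2:7]1`

`CC(=O)[N-:8][N+:5](C)=[CH2:7].FC(F)(F)C[C:3]#[CH:1]>>CC(=O)[N:8]1[N:5](C)[CH2:7][C:3](CC(F)(F)F)=[CH:1]1`

The two reactions drawn here belong to one class: read from left to right, each is a 1,3-dipolar cycloaddition of an azomethine imine to an alkyne.

Same in both: the azomethine imine. N8 carries an acetyl group and the formal negative charge, N5 carries a methyl group and the formal positive charge, and N5 is double-bonded to C7, a methylene end. The partner in both is a terminal alkyne: C1 bears a hydrogen, and C3 bears a methylene carbon that has no label.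

Two bonds form, C7-C3 and N8-C1, in the same step. No bond breaks. C7-N5 drops to a single bond, and C3-C1, triple in the alkyne, is a double bond in the product.

The one change is on the alkyne side. In the methoxycarbonyloxy member the unlabelled methylene carries the methoxycarbonyloxy group, attached through oxygen. In the trifluoromethyl member that methylene carries the trifluoromethyl group, attached through carbon. In both members the changed group stands off the reacting atoms, with the methylene between it and C3, an atom that gains a bond.

Each product has a five-membered ring of two adjacent nitrogens and three carbons, with one carbon-carbon double bond in the ring and no formal charges. Going round the ring: N8, N5, C7, C3, C1. N8 keeps its acetyl group, N5 its methyl group and C1 its hydrogen, C7 is a ring methylene, and C3 holds the side chain with the changed group.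

A barrier means, for both members, the height above the separated molecules; at 1.0 kcal/mol or less a gap counts as too close to call; one set of geometries, from B3LYP-D3(BJ)/def2-SVP, serves both levels; the barriers are given in electronic energy, in the gas phase.

At B3LYP-D3(BJ)/def2-SVP the barrier is 3.5 kcal/mol for the methoxycarbonyloxy member and 6.6 kcal/mol for the trifluoromethyl member: the two lie 3.1 kcal/mol apart, and the methoxycarbonyloxy member has the lower barrier.

The barriers at B3LYP-D3(BJ)/def2-TZVP are 8.6 kcal/mol for the methoxycarbonyloxy member and 11.3 kcal/mol for the trifluoromethyl member: the two lie 2.7 kcal/mol apart, and the methoxycarbonyloxy member has the lower barrier.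

Going from B3LYP-D3(BJ)/def2-SVP to B3LYP-D3(BJ)/def2-TZVP, the barrier of the methoxycarbonyloxy member moves by +5.1 kcal/mol, that of the trifluoromethyl member by +4.7 kcal/mol; the trifluoromethyl member's barrier less the methoxycarbonyloxy member's makes a gap of +3.1 kcal/mol before the change and of +2.7 kcal/mol after, a move of 0.4 kcal/mol.

Among 150 counted pairs that 171 reactions of the class form, barriers move by 4.1 kcal/mol in the median, gaps by 0.2 kcal/mol, each taken without its sign; in eight of ten pairs the gap moves by 0.7 kcal/mol at most; the order that is called at B3LYP-D3(BJ)/def2-SVP, in 104 pairs, stands at B3LYP-D3(BJ)/def2-TZVP in 94, is turned round in 1 and is too close to call in 9; this pair is among those counted.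

Should a further pair of this class come up, take the gap at B3LYP-D3(BJ)/def2-SVP as the estimate of the gap at B3LYP-D3(BJ)/def2-TZVP, usually to within 0.7 kcal/mol; the barriers themselves move at least twice as far: 4.1 kcal/mol in the median against 0.2 kcal/mol; none of these numbers says how accurate either level is.

Worked on this pair: a move of 0.4 kcal/mol, within the allowance of 0.7 kcal/mol; the methoxycarbonyloxy member has the lower barrier at B3LYP-D3(BJ)/def2-SVP and at B3LYP-D3(BJ)/def2-TZVP alike: the order holds.

How often such an estimate holds was counted on some computed cases of the class; for further cases it may hold less often.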